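I begin with what the forecaster had in front of it. It could see the structures, the bonds that change, the level, the medium and what was asked. It could see nothing of the calculation. So I look at the same drawing: `C[C:2](=[O:8])[N:6](C(F)F)[Si:5](C)(C)C>>C/[C:2]([O:8][Si:5](C)(C)C)=[N:6]\C(F)F`.

The step drawn here, read from left to right, is a 1,3-shift of a silyl group from nitrogen to oxygen.

I read the left side. C2 carries a methyl group, a double bond to O8 and a single bond to N6. N6 carries the difluoromethyl group and Si5. Si5 carries three methyl groups. Now the right side. Si5 is bonded to O8, and C2 keeps its methyl group. What must change? Si5-O8 forms. Si5-N6 breaks. N6-C2 rises to a double bond. C2-O8 drops to a single bond. That is all I can read from the drawing, and I commit to it.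

Next, the forecaster's reasoning, in my own short form. From the structures it expected silicon to pass from nitrogen to oxygen in one motion. Silicon would briefly carry partial bonds to both atoms beside its three methyl groups. The forecaster reasoned that silicon would tolerate this arrangement. The forecaster argued that the new silicon-oxygen bond should be stronger than the silicon-nitrogen bond it would replace. Bending the amide so that oxygen could reach silicon would still cost energy. The forecaster reasoned that the difluoromethyl group on N6 would weaken the bond from nitrogen to silicon. The methyl group on C2 should support the new carbon-nitrogen double bond. The forecaster concluded that these effects should bring the barrier down, and it guessed one figure for that barrier. The forecaster pictured both partial bonds to silicon stretched to a like degree. It expected Si5-N6 to be the longer of the two at the saddle point, and it guessed a length for each. It expected the transition state to stand centrally between reactant and product.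

Now I leave the forecast and open the calculation. What kind of path is it? The path has a single stage.

How high does it climb? I fix the convention for that question: barriers are counted from the reactant at its lowest located minimum; unless something else is named they are given in free energy (harmonic, 1 atm), in the gas phase, at ωB97M-V/def2-TZVP//B3LYP-D3(BJ)/def2-SVP. I take the two ends of the step. They come out with a reaction energy of -0.5 kcal/mol in free energy (harmonic, 1 atm) between the separate, relaxed molecules of the two sides at ωB97M-V/def2-TZVP//B3LYP-D3(BJ)/def2-SVP in the gas phase. Then the climb between them. The calculation gives a 15.2 kcal/mol barrier in free energy (harmonic, 1 atm) above the reactant at its lowest located minimum at ωB97M-V/def2-TZVP//B3LYP-D3(BJ)/def2-SVP in the gas phase. The blind forecast of 23.0 kcal/mol for the barrier in free energy (harmonic, 1 atm) above the reactant at its lowest located minimum at ωB97M-V/def2-TZVP//B3LYP-D3(BJ)/def2-SVP in the gas phase lies 7.8 kcal/mol over the calculated value.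

I move to the geometry, and I take the old partner of silicon. Nitrogen's bond appears with an Si5-N6 distance of 1.83 Å at the reactant end of the path. From there I go to an Si5-N6 distance of 2.10 Å at the transition state. The forecast of 2.05 Å for Si5-N6 is 0.05 Å shorter than the calculated value and counts as a hit.

The new partner comes next. The optimised structure on the oxygen side has an Si5-O8 distance of 1.74 Å at the product end of the path. Back along the path stands an Si5-O8 distance of 1.99 Å at the transition state. The forecast of 2.00 Å for Si5-O8 is 0.01 Å longer than the calculated value and counts as a hit.

What does the motion across the saddle point involve? The structure there has a single imaginary frequency of 169i cm-1. Of the stretching of the two forming and breaking bonds in the imaginary mode, Si5-O8 makes up 52%. Of the stretching of the two forming and breaking bonds in the imaginary mode, Si5-N6 makes up 48%.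

Now the look of the saddle point. Bond orders are Wiberg bond orders in the IAO basis and charges are IAO charges, at B3LYP-D3(BJ)/def2-SVP. How far have the bonds come? The two bonds at silicon show an Si5-O8 bond order of 0.41 at the transition state and an Si5-N6 bond order of 0.41. The two bonds at carbon show an N6-C2 bond order of 1.43 and a C2-O8 bond order of 1.38. Si5-O8 stands at 58% of its change in bond order. Si5-N6 stands at 46% of its change in bond order. The two forming and breaking bonds have made 52% of their change in bond order on average. The blind forecast that the transition state would be central holds: the saddle point is central.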